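In `CO/[CH:3]=[CH:5]/[CH2:9][SiH3:1]>>CO[C@H:3]([CH:5]=[CH2:9])[SiH3:1]`, the bond Si1-C3 forms and Si1-C9 breaks, C9-C5 rises to a double bond and C5-C3 drops to a single bond. The silyl group passes from one end of the three-carbon chain C3, C5, C9 to the other end, with no atom leaving or joining the molecule. In this drawing C3 carries a methoxy group. The second reactant, `FC(F)(F)c1ccc(/[CH:3]=[CH:5]/[CH2:9][SiH3:1])cc1`, undergoes the same shift and carries a 4-(trifluoromethyl)phenyl group on C3 in its place. The chain and the silyl group are common to both molecules. The one change sits directly on a reacting atom: C3 is the carbon that gains a bond to silicon. How high is the barrier of the shift in each member, and what does the exchange of the group on C3 do to it? What follows is electronic energy at ωB97M-V/def2-TZVP on geometries from B3LYP-D3(BJ)/def2-SVP in the gas phase wherever nothing else is named, with each barrier counted from the reactant at its lowest located minimum. In the calculation, going from the 4-(trifluoromethyl)phenyl member to the methoxy member raises the barrier in electronic energy above the reactant at its lowest located minimum at ωB97M-V/def2-TZVP//B3LYP-D3(BJ)/def2-SVP in the gas phase by 8.7 kcal/mol, from 46.8 kcal/mol to 55.5 kcal/mol.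

The two transition states come next. The charges are IAO charges and the bond orders are of Wiberg's kind, in the IAO basis, at B3LYP-D3(BJ)/def2-SVP. The group on C3 stands at the end of the forming bond, and the question begins there: how far has Si1-C3 come in each member, and how does it stand beside the breaking Si1-C9? In the computed structures, at the transition state of the 4-(trifluoromethyl)phenyl member, Si1-C9 is further along than Si1-C3, and at the transition state of the methoxy member, Si1-C9 is further along than Si1-C3. Where do the transition states stand on the path, and how far has each member come overall? The transition state is central in both members, and the two members are about the same in the mean share of their change in bond order that the two forming and breaking bonds have made and the charge on Si1, all at the transition state. How evenly do the bonds change across the shift? The synchronicity at the transition state of the methoxy member, 0.56, is larger than that at the transition state of the 4-(trifluoromethyl)phenyl member, 0.49.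

Where does the step end? The products `[CH2:9]=[CH:5][C@H:3]([SiH3:1])OC` and `[CH2:9]=[CH:5][C@@H:3]([SiH3:1])c1ccc(C(F)(F)F)cc1` each hold silicon on C3 and a methylene end at C9, and the carbon that carries silicon also carries the varied group. For these two shifts, the reaction energy in electronic energy between the separate, relaxed molecules of the two sides at ωB97M-V/def2-TZVP//B3LYP-D3(BJ)/def2-SVP in the gas phase for the 4-(trifluoromethyl)phenyl member, 4.5 kcal/mol, is lower than that for the methoxy member, 8.1 kcal/mol. A second comparison of the barriers stands beside the first: the barrier in electronic energy above the reactant at its lowest located minimum at B3LYP-D3(BJ)/def2-SVP in the gas phase for the methoxy member, 57.5 kcal/mol, is higher than that for the 4-(trifluoromethyl)phenyl member, 47.5 kcal/mol.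

Now the charges on the two carbons that share the silicon at the transition state. On C3, the charge on C3 at the transition state of the 4-(trifluoromethyl)phenyl member, -0.27 e, is more negative than that at the transition state of the methoxy member, -0.06 e. On C9, the carbon that parts from Si1, the charge on C9 at the transition state of the methoxy member, -0.50 e, is more negative than that at the transition state of the 4-(trifluoromethyl)phenyl member, -0.40 e. Does the charge on C9 at the transition state go along with the barrier here?

In this pair the lower barrier in electronic energy above the reactant at its lowest located minimum at ωB97M-V/def2-TZVP//B3LYP-D3(BJ)/def2-SVP in the gas phase goes with the less negative charge on C9 at the transition state.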